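Student: When a carboxylic acid meets a carbodiimide, which bonds change, and in what sequence?

Tutor: Let us begin with the drawing: `COCN=[C:9]=[N:8]C.[O:2]=[CH:4][OH:1]>>COC/N=[C:9](/[NH:8]C)[O:2][CH:4]=[O:1]`. On the left stands `C[N:8]=[C:9]=NCOC`. Its central carbon, C9, carries two double bonds, one to N8 and one to the other nitrogen. N8 bears a methyl group, and the other nitrogen bears a methoxymethyl group. The acid is `[O:2]=[CH:4][OH:1]`. Its carbon, C4, bears a hydrogen, the doubly bonded oxygen O2 and the singly bonded oxygen O1, and O1 holds the hydrogen H1.

As drawn, from left to right, this step is an addition of a carboxylic acid to a carbodiimide over a ring of six, giving the O-acylisourea.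

Now read the two sides against each other. H1 leaves O1 and ends on N8, so O1-H1 breaks and N8-H1 forms. O2 ends on C9, so C9-O2 forms. The drawing asks for three further changes: N8-C9 drops to a single bond, O2-C4 drops to a single bond, and C4-O1 rises to a double bond. In `C[NH:8]/[C:9](=N/COC)[O:2][CH:4]=[O:1]`, C9 carries O2, N8 with its methyl group and the former H1, and a double bond to the other nitrogen.

We can walk along the path from the reactant end: the level is B3LYP-D3(BJ)/def2-SVP in the gas phase, the energies are given in electronic energy and a barrier is counted from the complex of the two partners, unless something else is named. The bond orders are of Wiberg's kind, in the IAO basis.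

Look at N8-H1, C9-O2 and O1-H1: once 25% of the stretch of the path in which the bonds change lies behind, the electronic energy at B3LYP-D3(BJ)/def2-SVP in the gas phase has come to 10.2 kcal/mol above the complex of the two partners; N8-H1 measures 1.48 Å (bond order 0.25), C9-O2 measures 2.25 Å (0.09), O1-H1 measures 1.04 Å (0.60).

Where does the transition state lie? The transition state is reached at 40% of the stretch of the path in which the bonds change. Early or late is judged here by the bond orders: on average the three forming and breaking bonds have come 50% of their way at the transition state (early under 40%, late over 60%), which makes it central; the place on the way, in per cent of the stretch, is a second measure. The calculation gives a barrier that comes to 15.2 kcal/mol above the complex of the two partners, in electronic energy at B3LYP-D3(BJ)/def2-SVP in the gas phase. Beside it stands a barrier that comes to 17.0 kcal/mol above the complex of the two partners, in electronic energy at ωB97M-V/def2-TZVP//B3LYP-D3(BJ)/def2-SVP in the gas phase.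

Which of the two new bonds has come further at the transition state? At the transition state, N8-H1 is further along than C9-O2.

Stay with C9-O2 and O1-H1: once 50% of the stretch of the path in which the bonds change lies behind, the electronic energy at B3LYP-D3(BJ)/def2-SVP in the gas phase has come to 14.3 kcal/mol above the complex of the two partners; N8-H1 measures 1.08 Å (bond order 0.67), C9-O2 measures 2.00 Å (0.33), O1-H1 measures 1.51 Å (0.20).

The path goes on beyond the point at 50% of that stretch: the energy there is still 19.7 kcal/mol above the minimum at the product end of the path. The calculation finds a reaction energy of -5.4 kcal/mol between the minima at the two ends of the path, in electronic energy at B3LYP-D3(BJ)/def2-SVP in the gas phase.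

Do these bonds change together or one after the other? Along the path O1-H1 and N8-H1 change together, and along the path N8-H1 changes before C9-O2.

Where does each bond pass its midpoint? O1-H1 is half changed at 35% of the stretch of the path in which the bonds change, N8-H1 is half changed at 35% of that stretch, and C9-O2 is half changed at 62% of that stretch.

The path runs in one stage.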